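Notes to self on the allyl cyanate to allyl isocyanate shift, written so I can reread them cold. What the forecaster could see: the two drawn structures, the list of bonds that change, and the method and medium that were to be used. What it could not see: any energy, any length, any bond order of the calculation.

The structures themselves. The reactant is `O=[N+]([O-])c1cccc(/[CH:7]=[CH:8]/[CH2:5][O:3][C:6]#[N:4])c1`. A cyanate group hangs by O3 on the methylene carbon C5. C5 is joined to C8, C8 is double bonded to C7, and C7 carries the nitrophenyl ring. The product is `O=[N+]([O-])c1cccc([C@H:7]([N:4]=[C:6]=[O:3])[CH:8]=[CH2:5])c1`. Now the nitrogen N4 sits on C7, the group reads as an isocyanate, and the alkene is terminal. Reading off the changes: N4-C7 forms, O3-C5 breaks. C5-C8 rises to a double bond and C8-C7 drops to a single bond. C6-O3 rises to a double bond, while N4-C6 drops to a double bond. The atoms O3, C6, N4, C7, C8 and C5 are the ones involved, and at the transition state the reacting atoms form a ring of six.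

The forecast, retold briefly. The forecaster pictured a cyclic shift in which breaking and forming would go hand in hand. The forecaster reasoned that no charges are made or destroyed, so the barrier should be of the kind crossed near room temperature. It thought that the isocyanate linkage should be the more stable one, and that this gain would outweigh the lost conjugation of the alkene with the ring. The forecaster concluded that the step would be exothermic, so the transition state should lie early. The breaking bond was expected to be only partly stretched, and the forming bond was expected to be still long. The forecaster judged that the nitrophenyl ring would slightly disfavour positive character at C7 and C5, and it thought that this would push the barrier up a little.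

Now the calculated geometry. On the forming side, the optimised saddle point has N4-C7 at 2.48 Å at the transition state, to be set beside N4-C7 at 1.45 Å at the product end of the path. The blind forecast of 2.25 Å for N4-C7 at the transition state is 0.23 Å shorter than the calculated value. On the breaking side, the starting value is O3-C5 at 1.48 Å at the reactant end of the path, and the saddle point shows O3-C5 at 2.09 Å at the transition state. For this oxygen-carbon distance, the forecast of 1.95 Å for O3-C5 is 0.14 Å shorter than the calculated value and counts as a hit.

A convention before I go on: charges are IAO charges and bond orders are Wiberg bond orders in the IAO basis, at B3LYP-D3(BJ)/def2-SVP. The two main bonds appear as N4-C7 with a bond order of 0.16 at the transition state and O3-C5 with a bond order of 0.30. The allyl part has C5-C8 with a bond order of 1.45 and C8-C7 with a bond order of 1.47. Inside the migrating group I find C6-O3 with a bond order of 1.53 and N4-C6 with a bond order of 2.37. As shares of the whole change, N4-C7 stands at 16% of its change in bond order, while O3-C5 stands at 64% of its change in bond order. O3-C5 is further along than N4-C7 at the transition state. The path has a single stage. Averaged, the two forming and breaking bonds have made 40% of their change in bond order on average at the transition state. Where the saddle point sits on the path: the blind forecast that the transition state would be early does not hold: the saddle point is central.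

Charges, each atom against its own start. The nitrogen goes from N4 with a charge of -0.32 e at the reactant end of the path to N4 with a charge of -0.43 e at the transition state. The oxygen goes from O3 with a charge of -0.29 e at the reactant end of the path to O3 with a charge of -0.39 e at the transition state. For the benzylic carbon the pair is C7 with a charge of -0.10 e at the reactant end of the path and C7 with a charge of -0.01 e at the transition state.

Energies come last, and the convention is this: energies are given in electronic energy at ωB97X-D/def2-TZVP//B3LYP-D3(BJ)/def2-SVP in the gas phase, unless something else is named, and a barrier is counted from the reactant at its lowest located minimum. For the overall step the calculation gives a reaction energy of -25.7 kcal/mol in electronic energy between the separate, relaxed molecules of the two sides at ωB97X-D/def2-TZVP//B3LYP-D3(BJ)/def2-SVP in the gas phase. The climb to the saddle point comes out as a barrier of 18.1 kcal/mol in electronic energy above the reactant at its lowest located minimum at ωB97X-D/def2-TZVP//B3LYP-D3(BJ)/def2-SVP in the gas phase. The blind forecast of 24.0 kcal/mol for the barrier in electronic energy above the reactant at its lowest located minimum at ωB97X-D/def2-TZVP//B3LYP-D3(BJ)/def2-SVP in the gas phase lies 5.9 kcal/mol over the calculated value.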